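The bonds to be made and broken stand in the drawing: `COc1ccccc1[C:8]#[N+:2][CH-:6][C:4](C)=[CH2:9]>>COc1ccccc1[C:8]1=[N:2][CH:6]=[C:4](C)[CH2:9]1`. C8-C9 forms and closes the ring, and no bond breaks. C4-C9 drops to a single bond, C6-C4 rises to a double bond, and C8-N2 is drawn triple on the left and double on the right. The drawn product carries a five-membered ring. The step drawn here, read from left to right, is a 1,5-electrocyclisation of a C-vinyl nitrile ylide.

What has to be known before anyone quotes a height for this step? Which kind of energy is meant? From which zero is it counted? How far does the number move when either choice changes? And where does the step end?

The level is ωB97M-V/def2-TZVP//B3LYP-D3(BJ)/def2-SVP in the gas phase and the energies are given in electronic energy, unless something else is named; a barrier is counted from the reactant at its lowest located minimum. For the saddle point of this ring closure, the calculation finds a 12.5 kcal/mol barrier in electronic energy above the reactant at its lowest located minimum at ωB97M-V/def2-TZVP//B3LYP-D3(BJ)/def2-SVP in the gas phase.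

A sceptic asks next what the bare electronic energy leaves out. What happens once the vibrations contribute their zero-point energy? With that term included, the climb comes out as an 11.9 kcal/mol barrier in electronic energy with zero-point energy above the reactant at its lowest located minimum at ωB97M-V/def2-TZVP//B3LYP-D3(BJ)/def2-SVP in the gas phase. Going from electronic energy to electronic energy with zero-point energy at B3LYP-D3(BJ)/def2-SVP in the gas phase moves the barrier, counted from the reactant at its lowest located minimum, by 0.6 kcal/mol, which counts as about the same. And the enthalpy? For that quantity the step shows an 11.4 kcal/mol barrier in enthalpy above the reactant at its lowest located minimum at ωB97M-V/def2-TZVP//B3LYP-D3(BJ)/def2-SVP in the gas phase.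

The quantity that enters a rate expression is the thermodynamic potential of the saddle point minus that of the reactant, at fixed temperature and pressure. In the harmonic treatment the computed figure is a 12.3 kcal/mol barrier in free energy (harmonic, 1 atm) above the reactant at its lowest located minimum at ωB97M-V/def2-TZVP//B3LYP-D3(BJ)/def2-SVP in the gas phase. Going from electronic energy to free energy (harmonic, 1 atm) at B3LYP-D3(BJ)/def2-SVP in the gas phase moves the barrier, counted from the reactant at its lowest located minimum, by 0.2 kcal/mol, which counts as about the same.

Can the low vibrational modes be trusted in that treatment? With those modes handled after Grimme, the step carries a 12.1 kcal/mol barrier in free energy (low modes after Grimme, 1 atm) above the reactant at its lowest located minimum at ωB97M-V/def2-TZVP//B3LYP-D3(BJ)/def2-SVP in the gas phase. Going from electronic energy to free energy (low modes after Grimme, 1 atm) at B3LYP-D3(BJ)/def2-SVP in the gas phase moves the barrier, counted from the reactant at its lowest located minimum, by 0.4 kcal/mol, which counts as about the same.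

Does the standard state enter as well? The harmonic count on the other standard state stands at a 12.3 kcal/mol barrier in free energy (harmonic, 1 M) above the reactant at its lowest located minimum at ωB97M-V/def2-TZVP//B3LYP-D3(BJ)/def2-SVP in the gas phase. The Grimme count on that standard state stands at a 12.1 kcal/mol barrier in free energy (low modes after Grimme, 1 M) above the reactant at its lowest located minimum at ωB97M-V/def2-TZVP//B3LYP-D3(BJ)/def2-SVP in the gas phase.

That leaves the zero. This step has one reacting molecule, so the question of separated partners does not arise. Is there a second place to start the count? The calculation has an 11.2 kcal/mol barrier in electronic energy above the minimum at the reactant end of the path at ωB97M-V/def2-TZVP//B3LYP-D3(BJ)/def2-SVP in the gas phase.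

Where does the step lead? The ring closure ends with a reaction energy of -50.3 kcal/mol in electronic energy between the minima at the two ends of the path at ωB97M-V/def2-TZVP//B3LYP-D3(BJ)/def2-SVP in the gas phase. It also shows a reaction energy of -43.1 kcal/mol in electronic energy between the minima at the two ends of the path at B3LYP-D3(BJ)/def2-SVP in the gas phase.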